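The ring of the reactant, `CC(=O)O[C:7]1=[CH:9][CH:1]=[CH:6][C@H:3]1[SiH:5](C)C`, has five carbons, and the reacting atoms are easy to place on it. C3 is the one saturated ring carbon, and it bears a hydrogen and the dimethylsilyl group, whose silicon is Si5. One neighbour of C3 is C6, a ring carbon that carries a hydrogen and no other substituent. The other neighbour is C7, which carries the acetoxy group through its oxygen. The remaining ring atoms are C9, bonded to C7, and C1, bonded to C6, and the drawing places the two double bonds at C7-C9 and C1-C6. Both neighbours of C3 can receive the silicon, and this is the fork.

Path 1 is `CC(=O)O[C:7]1=[CH:9][CH:1]=[CH:6][C@H:3]1[SiH:5](C)C>>CC(=O)O[C:7]1=[CH:3][C@H:6]([SiH:5](C)C)[CH:1]=[CH:9]1`. Here Si5-C3 breaks and Si5-C6 forms. C3-C7 and C1-C9 each rise to a double bond, while C6-C1 and C9-C7 each drop to a single bond. Its product, `CC(=O)OC1=C[C@H]([SiH](C)C)C=C1`, keeps the acetoxy group on a ring double bond. Path 2 is `CC(=O)O[C:7]1=[CH:9][CH:1]=[CH:6][C@H:3]1[SiH:5](C)C>>CC(=O)O[C@:7]1([SiH:5](C)C)[CH:9]=[CH:1][CH:6]=[CH:3]1`. Si5-C3 breaks here too, and Si5-C7 forms. C3-C6 and C9-C1 each rise to a double bond, while C7-C9 and C1-C6 each drop to a single bond. Its product, `CC(=O)O[C:7]1([SiH:5](C)C)[CH:9]=[CH:1][CH:6]=[CH:3]1`, has C7 as a saturated ring carbon carrying both the silicon and the acetoxy oxygen. The two paths share the bond that breaks and differ in the carbon that receives the silicon.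

The forecaster pictured both paths as shifts of the silyl group around the ring. From the structures one would expect the question to be how the ester group on C7 perturbs the two termini. The forecaster reasoned that C6, a simple ring methine, would offer the silicon an open terminus. It reasoned that C7 would have to pyramidalize while holding both the oxygen and the arriving silicon, and that the ester group would lose its conjugation with the ring in the transition state of path 2. The incoming silicon should also press against the ester oxygen and its carbonyl. The forecaster expected that path 1 would have the lower barrier.

The level is ωB97M-V/def2-TZVP//B3LYP-D3(BJ)/def2-SVP in the gas phase and the energies are given in electronic energy, unless something else is named; a barrier is counted from the reactant at its lowest located minimum. The blind forecast that path 1 would have the lower barrier does not hold: the barrier in electronic energy above the reactant at its lowest located minimum at ωB97M-V/def2-TZVP//B3LYP-D3(BJ)/def2-SVP in the gas phase on path 2, 14.8 kcal/mol, and that on path 1, 14.4 kcal/mol, are about the same.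

The two saddle points can now be taken in turn. Bond orders are Wiberg bond orders in the IAO basis, at B3LYP-D3(BJ)/def2-SVP. On its way from C3 to C6 the silicon passes a saddle point with lengths of 2.22 Å for Si5-C6 and 2.18 Å for Si5-C3 at the transition state of path 1. On average the two forming and breaking bonds stand at 48% of their change in bond order, with a synchronicity of 0.96 at the transition state of path 1. Si5-C3 and Si5-C6 are about equally far along at the transition state of path 1. Path 2 has a saddle point with lengths of 2.21 Å for Si5-C7 and 2.25 Å for Si5-C3 at the transition state of path 2. On average the two forming and breaking bonds stand at 54% of their change in bond order, with a synchronicity of 0.94 at the transition state of path 2.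

Setting the two barriers side by side, the barrier in electronic energy above the reactant at its lowest located minimum at ωB97M-V/def2-TZVP//B3LYP-D3(BJ)/def2-SVP in the gas phase of path 1 and that of path 2 lie 0.4 kcal/mol apart, which counts as about the same. Path 1 and path 2 lie too close to name a winner.

The saddle points themselves still allow several comparisons, one question at a time. The bond that both paths break offers a direct one: Si5-C3 at the transition state of path 1, 2.18 Å, is shorter than that bond at the transition state of path 2, 2.25 Å. The bond orders add a second: the mean share of their change in bond order that the two forming and breaking bonds have made at the transition state of path 1, 48%, is smaller than that at the transition state of path 2, 54%. As for the position of the saddle points on the path, the transition state is central in both paths. On the balance between the forming and the breaking bond, the synchronicity at the transition state of path 2, 0.94, and that at the transition state of path 1, 0.96, are about the same. The two products can be set beside each other as well: the reaction energy in electronic energy between the separate, relaxed molecules of the two sides at ωB97M-V/def2-TZVP//B3LYP-D3(BJ)/def2-SVP in the gas phase on path 2, 7.1 kcal/mol, is higher than that on path 1, 0.0 kcal/mol. The method behind the geometries supplies its own pair of barriers: the barrier in electronic energy above the reactant at its lowest located minimum at B3LYP-D3(BJ)/def2-SVP in the gas phase on path 2, 16.3 kcal/mol, and that on path 1, 15.4 kcal/mol, are about the same.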